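On seeing `CCCc1cn[c:8]([O:7]/[CH:4]=[N:9]/C)nc1>>CCCc1cn[c:8]([N:9](C)[CH:4]=[O:7])nc1`, the forecaster pictured the pyrimidine ring moving from O7 to N9 within one small unit.

As drawn, from left to right, this step is a Chapman rearrangement.

What do the structures show? The pyrimidine ring has six atoms, with two ring nitrogens flanking C8 and a propyl group on the ring carbon across from it. In the reactant, C8 is bound to O7, O7 is bound to C4, and C4 is double-bonded to N9, which carries a methyl group. In the product, N9 carries C8, the methyl group and C4, while C4 has O7 as its carbonyl oxygen. C8-N9 forms and C8-O7 breaks. O7-C4 rises to a double bond, and C4-N9 drops to a single bond.

How high should the barrier be? The forecaster reasoned that the two ring nitrogens would make C8 strongly electrophilic. It expected the negative charge developing at the transition state to spread onto both of them, and that should bring the barrier down. The forecaster argued that a tight ring through C8, O7, C4 and N9 would push the other way. The lone pair of N9 would have to reach C8 at a poor angle. The amide product should be markedly more stable than the imidate, and that should pull the barrier down somewhat. The forecaster guessed a figure for the barrier from this balance.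

What should the transition state look like? The forecaster reasoned that the tight geometry would leave both changing bonds partly made. It expected C8-O7 to be stretched but still partly intact. It concluded that the transition state would be central, and it guessed a length for each of the two bonds.

Now the calculation. What follows is free energy (low modes after Grimme, 1 M) at ωB97M-V/def2-TZVP on geometries from B3LYP-D3(BJ)/def2-SVP in the gas phase, with each barrier counted from the minimum at the reactant end of the path, wherever nothing else is named.

How high is the climb? The step has to pass a barrier that comes to 36.1 kcal/mol above the minimum at the reactant end of the path, in free energy (low modes after Grimme, 1 M) at ωB97M-V/def2-TZVP//B3LYP-D3(BJ)/def2-SVP in the gas phase. The blind forecast of 31.0 kcal/mol for the barrier in free energy (low modes after Grimme, 1 M) above the minimum at the reactant end of the path at ωB97M-V/def2-TZVP//B3LYP-D3(BJ)/def2-SVP in the gas phase lies 5.1 kcal/mol under the calculated value. For the step as a whole the calculation has a reaction energy that comes to -15.1 kcal/mol between the minima at the two ends of the path, in free energy (low modes after Grimme, 1 M) at ωB97M-V/def2-TZVP//B3LYP-D3(BJ)/def2-SVP in the gas phase.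

How long are the two bonds on the way through? For the forming bond, the optimised structures give C8-N9 measuring 1.40 Å at the product end of the path and C8-N9 measuring 1.79 Å at the transition state. The forecast of 1.95 Å for C8-N9 is 0.16 Å longer than the calculated value. For the breaking bond, they give C8-O7 measuring 1.38 Å at the reactant end of the path and C8-O7 measuring 1.67 Å at the transition state. The forecast of 1.82 Å for C8-O7 is 0.15 Å longer than the calculated value and counts as a hit.

What happens to the charge on the two atoms that trade places at C8? Bond orders are Wiberg bond orders in the IAO basis and charges are IAO charges, at B3LYP-D3(BJ)/def2-SVP. The oxygen carries -0.31 e on O7 at the reactant end of the path and -0.37 e on O7 at the transition state. The nitrogen carries -0.32 e on N9 at the reactant end of the path and -0.21 e on N9 at the transition state.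

What motion carries the molecule over the saddle point? The transition state has a single imaginary frequency of 525i cm-1. C8-N9 makes up 47% of the stretching of the two forming and breaking bonds in the imaginary mode, and C8-O7 makes up 53% of the stretching of the two forming and breaking bonds in the imaginary mode.

How far have the bonds come at the top of the climb? The forming and breaking bonds carry a bond order of 0.51 for C8-N9 at the transition state and a bond order of 0.57 for C8-O7. The two bonds through C4 carry a bond order of 1.29 for O7-C4 and a bond order of 1.60 for C4-N9. C8-N9 stands at 47% of its change in bond order, and C8-O7 stands at 40% of its change in bond order. On average the two forming and breaking bonds stand at 43% of their change in bond order, alongside a synchronicity of 0.92 at the transition state. The blind forecast that the transition state would be central holds: this is a central transition state.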